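Let us start with what stands on the board. The reactant `N[C:2]1=[N:7][C:9](=O)[NH:8]C1` is a ring of five atoms. C2 carries an amino group outside the ring, is double-bonded to N7 and is joined to the ring methylene. N7 leads on to the carbonyl carbon C9, and C9 is held on its other side by N8, which bears a hydrogen and is itself joined to that same methylene.

Now the product, `N[C:2]1([N:7]=[C:9]=O)C[NH:8]1`. Here N8, the methylene and C2 make a ring of three atoms, and C2 carries both the amino group and an isocyanate group bound through N7. Reading one drawing against the other, N8-C2 forms and N8-C9 breaks. C2-N7 drops to a single bond, and C9-N7 rises to a double bond. At the saddle point the reacting atoms C2, N7, C9 and N8 form a ring of four atoms.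

We locate the saddle point and the minima on both sides at B3LYP-D3(BJ)/def2-SVP, and every other level is a single point on those geometries. Before any energy goes on the board we fix our convention: unless something else is named, an energy here is an electronic energy at B3LYP-D3(BJ)/def2-SVP in the gas phase, and a barrier is counted from the minimum at the reactant end of the path.

How high is the climb for moving N8 from C9 across to C2? And how does the number differ when the level is changed? With the saddle point in hand, the barrier in electronic energy above the minimum at the reactant end of the path in the gas phase, always with the saddle point and the minima on both sides as optimised at B3LYP-D3(BJ)/def2-SVP, comes to 67.6 kcal/mol at B3LYP-D3(BJ)/def2-SVP, 67.7 kcal/mol at B3LYP/def2-SVP, 69.0 kcal/mol at M06-2X/def2-TZVP and 68.3 kcal/mol at ωB97M-V/def2-TZVP.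

The reaction energies get their own corner of the board. For the geometry's own level we write a reaction energy in electronic energy between the minima at the two ends of the path at B3LYP-D3(BJ)/def2-SVP in the gas phase that comes to 44.3 kcal/mol. Beside it stands a reaction energy in electronic energy between the minima at the two ends of the path at B3LYP/def2-SVP//B3LYP-D3(BJ)/def2-SVP in the gas phase that comes to 43.8 kcal/mol. Then comes a reaction energy in electronic energy between the minima at the two ends of the path at M06-2X/def2-TZVP//B3LYP-D3(BJ)/def2-SVP in the gas phase that comes to 40.5 kcal/mol. The fourth entry is a reaction energy in electronic energy between the minima at the two ends of the path at ωB97M-V/def2-TZVP//B3LYP-D3(BJ)/def2-SVP in the gas phase that comes to 43.1 kcal/mol.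

Now we take the shifts of the barrier against the geometry's own level, in the same order of levels. To begin, in electronic energy in the gas phase, the change from B3LYP-D3(BJ)/def2-SVP to B3LYP/def2-SVP//B3LYP-D3(BJ)/def2-SVP moves the barrier, counted from the minimum at the reactant end of the path, by 0.1 kcal/mol, which counts as about the same. Next, in electronic energy in the gas phase, the change from B3LYP-D3(BJ)/def2-SVP to M06-2X/def2-TZVP//B3LYP-D3(BJ)/def2-SVP raises the barrier, counted from the minimum at the reactant end of the path, by 1.3 kcal/mol. Finally, in electronic energy in the gas phase, the change from B3LYP-D3(BJ)/def2-SVP to ωB97M-V/def2-TZVP//B3LYP-D3(BJ)/def2-SVP moves the barrier, counted from the minimum at the reactant end of the path, by 0.6 kcal/mol, which counts as about the same.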